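We have on the board a small aldehyde with a methyl group and a hydroxymethyl group on the carbon beside the formyl group, and it falls apart into a ketene, formaldehyde and dihydrogen: `C[C@H:5]([CH:7]=O)[CH2:4][OH:6]>>C[CH:5]=[C:7]=O.[O:6]=[CH2:4].[H][H]`. As drawn, H6-H7 forms, while C7-H7, C5-C4 and O6-H6 break, and the reacting atoms make a ring of six atoms at the transition state. Of the far side of the path we write that the product end of the path is one complex in which the product molecules lie side by side.

The Wiberg bond orders (IAO basis, at B3LYP-D3(BJ)/def2-SVP) of the bonds that change, each at the reactant end of the path, at the transition state and at the product end: H6-H7 0.00, 0.61, 0.99; C7-H7 0.90, 0.23, 0.00; C5-C4 0.96, 0.41, 0.02; O6-H6 0.87, 0.26, 0.01; C5-C7 0.98, 1.38, 1.72; C4-O6 0.99, 1.49, 1.97.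

C7-H7 is the formyl carbon's bond to its hydrogen, and C5-C4 joins the methyl-bearing carbon to the hydroxymethyl carbon; in the calculation, among the bonds that form or break the one furthest along at the transition state is C7-H7, which breaks, at 74% of its change in bond order; the one least far along is C5-C4, which breaks, at 59%.

Again reactant end, transition state, product end of the path: the named atoms' IAO charges, at B3LYP-D3(BJ)/def2-SVP, in e: H7 0.08, -0.11, -0.02; C7 0.26, 0.44, 0.42; C5 -0.16, -0.28, -0.35; C4 -0.02, 0.09, 0.15; O6 -0.53, -0.46, -0.35; H6 0.34, 0.16, 0.01.

H7 is the hydrogen of the formyl group and H6 the hydrogen of the hydroxyl group, the two atoms that leave as dihydrogen; we read that among the named atoms H7 and H6 have become more negative on the way to the transition state, by 0.19 e and 0.18 e, more than any other. C7 is the carbonyl carbon of the aldehyde, the atom that becomes the central carbon of the ketene, and among the named atoms C7 has become more positive by 0.18 e on the way to the transition state, more than any other. Signs left aside, there is more charge on the named atoms at the transition state than at the reactant end of the path or at the product end. The Wiberg orders of an atom's own changing bonds, summed at the reactant end of the path, then at the transition state, then at the product end: H7 (H6-H7 and C7-H7): 0.90, 0.84, 0.99, with a value at the transition state that is neither its lowest nor its highest by as much as 0.10; H6 (H6-H7 and O6-H6): 0.87, 0.87, 1.00, with a value at the transition state that is neither its lowest nor its highest by as much as 0.10; C7 (C7-H7 and C5-C7): 1.88, 1.61, 1.72, with its lowest value at the transition state.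

For the passage through this ring of H6, H7, C7, C5, C4 and O6 the computed climb is a barrier of 86.2 kcal/mol in electronic energy above the minimum at the reactant end of the path at ωB97M-V/def2-TZVP//B3LYP-D3(BJ)/def2-SVP in the gas phase.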